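`COc1ccc(-[c:8]2[n:9][n:5][cH:4][n:2][n:1]2)cc1.C[C:3]#[CH:11]`

What does replacing the methyl group on C3 of the alkyne by a methoxy group change at the transition state of this cycloaddition? The methyl member is drawn as `COc1ccc(-[c:8]2[n:9][n:5][cH:4][n:2][n:1]2)cc1.C[C:3]#[CH:11]>>COc1ccc([C@@:8]23[N:9]=[N:5][C@@H:4]([N:2]=[N:1]2)[CH:11]=[C:3]3C)cc1`, and the methoxy member as `COc1ccc(-[c:8]2[n:9][n:5][cH:4][n:2][n:1]2)cc1.CO[C:3]#[CH:11]>>COc1ccc([C@@:8]23[N:9]=[N:5][C@@H:4]([N:2]=[N:1]2)[CH:11]=[C:3]3OC)cc1`. Both start from `COc1ccc(-[c:8]2[n:9][n:5][cH:4][n:2][n:1]2)cc1`, a six-membered ring of four nitrogen atoms and two carbon atoms, C8 and C4; C8 carries the aryl group and C4 a hydrogen. The partner is `[CH:11]#[C:3]C` in one member and `[CH:11]#[C:3]OC` in the other. Two bonds form, C8-C3 and C4-C11, and they bridge the ring across C8 and C4 to give a bicyclic product with C3 and C11 as its two-carbon bridge. The group that varies sits directly on C3, an atom that gains a bond, while C11 carries a hydrogen in both members. Two things are open: how high is the barrier in each member, and which of the new bonds feels the change?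

What follows is electronic energy at ωB97M-V/def2-TZVP on geometries from B3LYP-D3(BJ)/def2-SVP in the gas phase, with each barrier counted from the separated molecules, wherever nothing else is named. In the calculation, from the methyl member to the methoxy member the barrier in electronic energy above the separated molecules at ωB97M-V/def2-TZVP//B3LYP-D3(BJ)/def2-SVP in the gas phase goes down by 1.2 kcal/mol, from 18.3 kcal/mol to 17.1 kcal/mol.

Now the transition states, where the charges are IAO charges and the bond orders are of Wiberg's kind, in the IAO basis, at B3LYP-D3(BJ)/def2-SVP. The group stands on C3. The next bond to ask about is C8-C3, the one that C3 forms. C8-C3 at the transition state of the methyl member, 2.44 Å, is shorter than that bond at the transition state of the methoxy member, 2.58 Å. And C4-C11, at the unsubstituted end of the alkyne? C4-C11 at the transition state of the methyl member, 1.98 Å, is longer than that bond at the transition state of the methoxy member, 1.94 Å. Within each member, which of the two has come further? At the transition state of the methyl member, C4-C11 is further along than C8-C3, and C4-C11 is further along than C8-C3 at the transition state of the methoxy member. Along the path, the transition state is early in both members. The charges on the reacting carbons come next. The charge on C3 at the transition state of the methyl member, 0.03 e, is more negative than that at the transition state of the methoxy member, 0.21 e, and the charge on C11 at the transition state of the methyl member, -0.21 e, is more positive than that at the transition state of the methoxy member, -0.27 e. On the ring side, the charge on C4 at the transition state of the methyl member, 0.06 e, and that at the transition state of the methoxy member, 0.07 e, are about the same. Where does the step end? The reaction energy in electronic energy between the separate, relaxed molecules of the two sides at ωB97M-V/def2-TZVP//B3LYP-D3(BJ)/def2-SVP in the gas phase for the methyl member, -35.6 kcal/mol, is higher than that for the methoxy member, -44.4 kcal/mol. Does the C8-C3 distance at the transition state go along with the barrier in this pair? In this pair the lower barrier in electronic energy above the separated molecules at ωB97M-V/def2-TZVP//B3LYP-D3(BJ)/def2-SVP in the gas phase goes with the longer C8-C3 distance at the transition state.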